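Start with what is drawn. `C[N+:5]([B-:9](F)(F)[CH2:8][C:7](c1cccc(C#N)c1)=[CH2:6])=[CH2:4]>>C[N:5]([B:9](F)F)[CH2:4][CH2:6][C:7](c1cccc(C#N)c1)=[CH2:8]` On the left, B9 carries two fluorines, the nitrogen N5 and the methylene carbon C8. N5 carries a methyl group and a double bond to the methylene end C4. C8 is joined to C7. C7 carries a benzene ring with a cyano group on it, and a double bond to the methylene end C6. Formal charges: plus on N5, minus on B9. On the right both charges are gone. B9 keeps its two fluorines and N5. N5 keeps its methyl group, and C4 now hangs on C6. C7 keeps the benzene ring and has a double bond to C8.

I walk the bonds one by one. C6-C4 forms. C8-B9 breaks. C7-C8 rises to a double bond. C6-C7 drops to a single bond. N5-C4 drops to a single bond. I trace the loop: B9, C8, C7, C6, C4, N5, and back to B9. That is six atoms. The step drawn here, read from left to right, is a transfer of the allyl group from boron to the imine carbon within the adduct of an allylborane with an imine, over a ring of six, giving an aminoborane.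

Time for numbers. Unless the sentence names something else, read every energy as electronic energy at B3LYP-D3(BJ)/def2-SVP in the gas phase and every barrier as measured from the minimum at the reactant end of the path. By bond order is meant the Wiberg bond order in the IAO basis, by charge the IAO charge. I fix my eyes on the two bonds drawn as forming and breaking, C6-C4 and C8-B9. 2% into the stretch of the path in which the bonds change, the electronic energy at B3LYP-D3(BJ)/def2-SVP in the gas phase stands at 1.2 kcal/mol above the minimum at the reactant end of the path; C6-C4 is 2.64 Å long (bond order 0.11), C8-B9 is 1.67 Å long (0.81).

Where does the transition state lie? The transition state is reached at 37% of the stretch of the path in which the bonds change. At that saddle point the reacting atoms form a ring of six, a chair. How high is that saddle point? The climb comes to a 4.2 kcal/mol barrier above the minimum at the reactant end of the path, in electronic energy at B3LYP-D3(BJ)/def2-SVP in the gas phase. Beside it stands a 7.6 kcal/mol barrier above the minimum at the reactant end of the path, in electronic energy at ωB97M-V/def2-TZVP//B3LYP-D3(BJ)/def2-SVP in the gas phase.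

How much of the bond change is done there? At the transition state the two forming and breaking bonds stand, on average, at 33% of their change in bond order; under 40% counts as early and over 60% as late, so it is early; the per cent of the stretch measures something else, the place on the way. I want the two bonds apart. Which one has come further at the transition state, C6-C4 or C8-B9? At the transition state, C8-B9 is less advanced than C6-C4. And over the whole path, do they change together or one after the other? Along the path C8-B9 lags behind C6-C4. I pin that down with one mark for each bond. C6-C4 has made half of its change by 42% of the stretch of the path in which the bonds change, and C8-B9 has made half of its change by 59% of that stretch. The path runs in one stage.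

I go on to the other side of the saddle point and look at C6-C4 and C8-B9 once more. 96% into the stretch of the path in which the bonds change, the electronic energy at B3LYP-D3(BJ)/def2-SVP in the gas phase stands at 17.6 kcal/mol below the minimum at the reactant end of the path; C6-C4 is 1.56 Å long (bond order 0.96), C8-B9 is 2.48 Å long (0.09). At 96% of that stretch the path is not yet at its end: the energy there lies 5.6 kcal/mol above the minimum at the product end of the path. The step has a reaction energy of -23.2 kcal/mol between the minima at the two ends of the path, in electronic energy at B3LYP-D3(BJ)/def2-SVP in the gas phase.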